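`COc1ccc(-c2ccc3c(c2)CC[C:3]3=[O:1])cc1.[IrH+:4]1<-2<-3<-4<-5(<-[cH-]6[cH]2[cH]5[cH]3[cH]46)<-[NH:7](C)CC[O:5]1`

On both sides of this step the cyclopentadienyl ring stays on Ir4, the chain of two carbons still joins N7 to O5, a methyl group stays on N7, and the methoxyphenyl group stays on the six-membered ring of the indane frame. The partners are a methoxyphenyl indanone and an iridium hydride complex: `COc1ccc(-c2ccc3c(c2)CC[C:3]3=[O:1])cc1.[IrH+:4]1<-2<-3<-4<-5(<-[cH-]6[cH]2[cH]5[cH]3[cH]46)<-[NH:7](C)CC[O:5]1>>COc1ccc(-c2ccc3c(c2)CC[C@H:3]3[OH:1])cc1.[Ir+:4]1<-2<-3<-4<-5([O:5]CC[N:7]1C)<-[cH-]1[cH]5[cH]4[cH]2[cH]31`

What happens here is the reduction of a carbonyl group by an iridium hydride and the amine bound beside it. At the start Ir4 bears cyclopentadienyl and an amino alkoxide, with H4 bonded to the metal and H7 bonded to N7. Both energies and geometries stem from a neural network potential, OrbMol v2. As drawn, C3-H4 and O1-H7 form, and Ir4-H4 and N7-H7 break.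

The drawing leaves several matters open. What charge does the complex carry, given the signs written on the metal and on its ring? The charges drawn on the metal and on its ring cancel, and the complex is neutral. Do the ketone and the complex part company on either side of the step? The two molecules form a single complex at the start and at the end. The product carries a defined configuration at C3, bonded to H4, O1, a ring carbon of the benzene ring and a ring methylene carbon; which arrangement of the partners was followed to reach it? The aromatic ring on C3 faces the ring ligand of Ir4, and the opposite arrangement was not computed.

How far have the travelling hydrogens gone at the saddle point? At the saddle point the hydride lies nearer to carbon than to the metal but still bridges both, and the proton is on the move. Ir4-H4 is 1.59 Å before the step and 1.95 Å at the saddle point, and C3-H4 is 1.22 Å at the transition state and 1.10 Å after the step. N7-H7 moves from 1.02 Å before the step to 1.18 Å at the saddle point, and no length is given for O1-H7 in the transition structure, where the method is less sure. O1-H7 is 0.97 Å after the step. The angle Ir4-H4-C3 measures 148° in the transition state, and the angle N7-H7-O1 is 170° at the saddle. The carbonyl unit turns into an alcohol unit along the way. O1-C3 moves from 1.21 Å before the step to 1.32 Å in the transition state and to 1.41 Å after the step. On the metal, the bonds to the chelating ligand follow the same passage. Ir4-N7 is 2.09 Å at the saddle point, against 2.14 Å before the step and 1.95 Å after the step, and Ir4-O5 is 1.98 Å in the transition structure, against 2.05 Å before the step and 1.96 Å after the step.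

OrbMol v2 was fitted to ωB97M-V/def2-TZVPD; a small network taught at this level on like steps corrected its electronic energies. Electronic energies hold no zero-point energy, while a hydrogen moves in this step. Barriers count from the first minimum, as gas-phase electronic energy. The path takes a climb of 25.1 kcal/mol to the saddle point. Only one starting arrangement and conformer of the partners was followed. The step ends 11.1 kcal/mol above its start, leaving an activation barrier of 14.0 kcal/mol for the way back.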